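The step is drawn as `CC(=O)OC[C:2]([C-:5](C(F)(F)F)[N+:4](C)=[CH2:9])=[O:3]>>CC(=O)OC[C:2]1=[C:5](C(F)(F)F)[N:4](C)[CH2:9][O:3]1`. C5 bears the formal negative charge and carries the trifluoromethyl group; its neighbour N4 bears the formal positive charge and a methyl group, and is double-bonded to C9, a methylene end. On its other side C5 is bonded to the carbonyl carbon C2, with O3 as the carbonyl oxygen, and C2 also carries a methylene group that links it to the ester group. The step drawn here, read from left to right, is a ring closure of an acyl azomethine ylide to a 4-oxazoline. One bond forms in the drawing: C9-O3. The drawn product has a five-membered ring. C2-O3 drops to a single bond, N4-C9 drops to a single bond, and C5-C2 rises to a double bond. Throughout, charges are IAO charges and bond orders are Wiberg bond orders in the IAO basis, at B3LYP-D3(BJ)/def2-SVP. How long is C9-O3 at the transition state, how far has its bond order moved there, and what happens to the charges on the two atoms that join? The optimised structure of the saddle point has a C9-O3 distance of 2.06 Å at the transition state, set against a C9-O3 distance of 1.46 Å at the product end of the path. It carries a C9-O3 bond order of 0.35 at the transition state, and C9-O3 has made 31% of its change in bond order. The three bonds of the chain stand at a C5-C2 bond order of 1.38, an N4-C9 bond order of 1.46 and a C2-O3 bond order of 1.46. For C9, the calculation has a charge of -0.17 e on C9 at the reactant end of the path, beside a charge of -0.03 e on C9 at the transition state. For O3, the corresponding values are a charge of -0.47 e on O3 at the reactant end of the path, beside a charge of -0.44 e on O3 at the transition state. Where, then, does the saddle point lie between the two ends? Along this path, the transition state is early. As for its shape, the path runs in two stages through a single transition state, with no minimum between them. How high is the barrier, and where does the step end? For the energies, unless something else is named, barriers are counted from the minimum at the reactant end of the path and given in free energy (low modes after Grimme, 1 atm), in the gas phase, at ωB97M-V/def2-TZVP//B3LYP-D3(BJ)/def2-SVP. The calculation gives a barrier of 1.9 kcal/mol above the minimum at the reactant end of the path, in free energy (low modes after Grimme, 1 atm) at ωB97M-V/def2-TZVP//B3LYP-D3(BJ)/def2-SVP in the gas phase. The ring closure ends with a reaction energy of -14.2 kcal/mol between the minima at the two ends of the path, in free energy (low modes after Grimme, 1 atm) at ωB97M-V/def2-TZVP//B3LYP-D3(BJ)/def2-SVP in the gas phase.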